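A: The forecaster could see the two drawn structures, the list of bonds that change, the level and the medium. It saw no number of the calculation. The reactant is `C=[C:2](O)[C:3](=O)/[C:4](N)=[CH:7]\O` and the product is `C=[C:2](O)[C@H:7](O)[C:4](N)=[C:3]=O`.

B: What do the drawings themselves say?

A: In the reactant C2 is bonded to the carbonyl carbon C3, and C3 is bonded to C4, which bears the amino group. C4 is double-bonded to C7, which bears a hydroxyl group and a hydrogen. In the product C2 sits on C7. So C2-C7 forms and C3-C2 breaks. C3 is left with C4 and its oxygen only, as a ketene carbon. The reacting atoms C2, C3, C4 and C7 make a ring of four atoms at the saddle point.

B: How did the forecaster reason toward the barrier?

A: The forecaster pictured C2 bridging its old and its new partner. It reasoned that the vinyl group on C2 could migrate reasonably well. The forecaster thought that C7 and C2 were both nucleophilic carbons, so their union should be unfavourable, but that premise is probably mistaken: the enol at C2 is nucleophilic at its terminal carbon, and C7 is the hydroxyl-bearing β carbon of an enone. In the forecaster's view the amino group and the hydroxyl group would resist the new bond. With no charge and no catalyst, the forecaster expected the high barrier of a neutral carbon shift.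

B: And the geometry?

A: The forecaster expected the forming bond to be long, not yet a real bond. It expected the breaking bond to be stretched somewhat less, so that C2 would sit about evenly between its two partners.

B: And the position of the transition state?

A: The forecaster argued that the product would lose conjugation and should lie well above the reactant. The forecaster concluded that the transition state should be late.

B: Now the calculation. Geometry to begin with?

A: The saddle point shows 1.82 Å for C2-C7 and 1.72 Å for C3-C2 at the transition state.

B: How far has each bond changed there? Say what the measure is.

A: For what comes next, bond orders are Wiberg bond orders in the IAO basis and charges are IAO charges, at B3LYP-D3(BJ)/def2-SVP on the data set's geometries. The calculation gives a C2-C7 bond order of 0.57 at the transition state and a C3-C2 bond order of 0.63. On the share of each: C2-C7 stands at 58% of its change in bond order, and C3-C2 stands at 36% of its change in bond order. On the pair: on average the two forming and breaking bonds stand at 47% of their change in bond order.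

B: And the two bonds of the four-atom ring that stay?

A: The calculation gives a C3-C4 bond order of 1.31 and a C4-C7 bond order of 1.13.

B: Then the energies. By what convention?

A: From here on, energies are given in electronic energy at B3LYP-D3/TZVP in the gas phase, unless something else is named, and a barrier is counted from the reactant as the data set optimised it on its own. The saddle point and the energies, at B3LYP-D3/TZVP, come from the RGD1 data set, which assigned the saddle point to this reaction with a trained classifier and reports no path followed from it at a DFT level; ours, on the data set's geometries, are the bond orders and charges, at B3LYP-D3(BJ)/def2-SVP.

B: How high is the climb?

A: The calculation gives a barrier of 60.2 kcal/mol in electronic energy at B3LYP-D3/TZVP in the gas phase (above the reactant as the data set optimised it on its own).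

B: And the two sides against each other?

A: The calculation gives a reaction energy of 17.5 kcal/mol in electronic energy at B3LYP-D3/TZVP in the gas phase (between the molecules of the two sides, each as the data set optimised it on its own). For the way back it gives a reverse barrier in electronic energy at B3LYP-D3/TZVP in the gas phase (above the product as the data set optimised it on its own) that comes to 42.7 kcal/mol.

B: Item by item, then. The barrier?

A: On the barrier: the blind forecast of 50.0 kcal/mol for the barrier in electronic energy at B3LYP-D3/TZVP in the gas phase (above the reactant as the data set optimised it on its own) was 10.2 kcal/mol too low.

B: The forming bond?

A: On C2-C7: the blind forecast of 2.00 Å for C2-C7 at the transition state was 0.18 Å too long.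

B: The breaking bond?

A: On C3-C2: the forecast of 1.90 Å for C3-C2 was 0.18 Å too long.

B: And the position?

A: On the position of the saddle point: the blind forecast that the transition state would be late does not hold: the transition state is central.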